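On seeing the structures, the forecaster thought about what kind of step this would be. Let us write it on the board and read it slowly: `O=c1o[cH:4][cH:5][cH:7][cH:1]1.C[C:3](C)=[CH:6]C=O>>C[C:3]1(C)[C@H:1]2C(=O)O[C@H:4]([CH:5]=[CH:7]2)[C@@H:6]1C=O`. The step drawn here, read from left to right, is a Diels-Alder reaction of a 2-pyrone with an alkene. Partner A is `O=c1[cH:1][cH:7][cH:5][cH:4]o1`, which bears C1, C4, C5 and C7, and partner B is `C[C:3](C)=[CH:6]C=O`, which bears C3 and C6.

What does the drawing itself tell us? Partner A is a six-membered ring that holds one oxygen. C1-C3 forms and C4-C6 forms in the same step. C7-C5 rises to a double bond, C1-C7 and C5-C4 each drop to a single bond, and C3-C6 drops to a single bond. C3 carries two methyl groups, while C6 carries one hydrogen and the aldehyde group. C4 stands next to the ring oxygen, and C1 stands next to the carbon of the ring carbonyl.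

The forecaster reasoned that the two new bonds should be very unequal. It argued that the two methyl groups would stand in the way at C3. It reasoned, mistakenly, that C4 would be the electron-richer end of the ring, and that C1 would be the electron-poorer end; in this pyrone it is the other way round. The forecaster concluded that C4-C6 would be far advanced at the transition state, and that C1-C3 would lag well behind. The forecaster reasoned that two costs should set the barrier: partner A would give up the delocalized stabilization of its ring, and partner B would bring three substituents on its double bond. The forecaster judged that the transition state as a whole would be central.

Now we open the calculation and stay with the geometry for a while. The optimised saddle point has a single imaginary frequency of 454i cm-1. We take the bond at C6 to begin with, and the structure shows C4-C6 measuring 2.18 Å at the transition state. The forecast of 2.05 Å for C4-C6 is 0.13 Å shorter than the calculated value and counts as a hit. At the C3 end the same structure has C1-C3 measuring 2.18 Å, and the forecast of 2.75 Å for C1-C3 is 0.57 Å longer than the calculated value. Toward the product the path reaches C4-C6 measuring 1.55 Å at the product end of the path and C1-C3 measuring 1.58 Å.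

How far have the bonds come? We need one convention for that: by bond order is meant the Wiberg bond order in the IAO basis, by charge the IAO charge, at B3LYP-D3(BJ)/def2-SVP. At the saddle point we read a C1-C3 bond order of 0.41 at the transition state and a C4-C6 bond order of 0.39. Around the ring of partner A we find a C7-C5 bond order of 1.52, a C1-C7 bond order of 1.31 and a C5-C4 bond order of 1.31. The alkene bond of partner B stands at a C3-C6 bond order of 1.31. C1-C3 has covered 44% of the way to its product bond order, and C4-C6 has covered 40% of the way to its product bond order. The forecast that C1-C3 would lag well behind C4-C6 does not hold: the two bonds are about equally advanced. The two forming bonds have made 42% of their change in bond order on average. In the motion across the saddle, of the stretching of the two forming bonds in the imaginary mode, C1-C3 makes up 50%. Along the path C1-C3 and C4-C6 change together, and along the path the bonds change in one stage. As for the look of the saddle point, the blind forecast that the transition state would be central holds: the saddle point is central.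

That leaves the energies, and we fix their setting here: the setting, unless another is named: electronic energy, ωB97M-V/def2-TZVP//B3LYP-D3(BJ)/def2-SVP, the gas phase, with a barrier measured from the complex of the two partners. Across the whole step the calculation places a reaction energy of -17.8 kcal/mol in electronic energy between the minima at the two ends of the path at ωB97M-V/def2-TZVP//B3LYP-D3(BJ)/def2-SVP in the gas phase. What does it cost to bend each partner into its saddle-point shape? The electronic distortion energy of partner A at B3LYP-D3(BJ)/def2-SVP in the gas phase, 24.2 kcal/mol, is larger than that of partner B, 16.7 kcal/mol. The 24.2 kcal/mol of electronic energy to distort partner A, the 16.7 kcal/mol of electronic energy to distort partner B and the electronic interaction energy of -24.4 kcal/mol between them add up to the barrier of 16.5 kcal/mol in electronic energy above the separated molecules at B3LYP-D3(BJ)/def2-SVP in the gas phase. Now for the climb from the complex, where we arrive at a 28.1 kcal/mol barrier in electronic energy above the complex of the two partners at ωB97M-V/def2-TZVP//B3LYP-D3(BJ)/def2-SVP in the gas phase. The blind forecast of 29.0 kcal/mol for the barrier in electronic energy above the complex of the two partners at ωB97M-V/def2-TZVP//B3LYP-D3(BJ)/def2-SVP in the gas phase lies 0.9 kcal/mol over the calculated value and counts as a hit.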